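`CNC(=O)[C@@H]1C[C@H:3]2[CH:4]=[N:2][C@:1]1(C)[N:8]=[N:5]2`

The single change sits on the ring carbon bonded to C1: this carbon carries a methylcarbamoyl group in one member and a methyl group in the other. The methylcarbamoyl member runs as `CNC(=O)[C@@H]1C[C@H:3]2[CH:4]=[N:2][C@:1]1(C)[N:8]=[N:5]2>>CNC(=O)[C@@H]1C[CH:3]=[CH:4][N:2]=[C:1]1C.[N:5]#[N:8]`, and the methyl member starts from `C[C@H]1C[C@@H:3]2[CH:4]=[N:2][C@@:1]1(C)[N:8]=[N:5]2`. C1 and C3 are bridgeheads joined by three bridges: N8 and N5, then N2 and C4, then two carbons, one of which carries the varied group. As drawn, C1-N8 and N5-C3 break in the same step and dinitrogen leaves. C1-N2 rises to a double bond, as does C3-C4, N5-N8 rises to a triple bond, and C4-N2 drops to a single bond. The varied group therefore stands next to C1, an atom that loses a bond, while a methylene separates its carbon from C3.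

How high is the barrier in each member? How long is C1-N8, the bond nearest the group, at each transition state? And how evenly do the two breaking bonds go?

Energies are given in electronic energy at ωB97M-V/def2-TZVP//B3LYP-D3(BJ)/def2-SVP in the gas phase, unless something else is named, and a barrier is counted from the reactant at its lowest located minimum. In the calculation, going from the methyl member to the methylcarbamoyl member raises the barrier in electronic energy above the reactant at its lowest located minimum at ωB97M-V/def2-TZVP//B3LYP-D3(BJ)/def2-SVP in the gas phase by 1.4 kcal/mol, from 10.6 kcal/mol to 12.0 kcal/mol.

The bond orders are of Wiberg's kind, in the IAO basis and the charges are IAO charges, at B3LYP-D3(BJ)/def2-SVP. Take C1-N8, on the atom next to the group. C1-N8 at the transition state of the methyl member, 1.80 Å, is shorter than that bond at the transition state of the methylcarbamoyl member, 1.84 Å. Within each member, the two breaking bonds can now be set side by side. For the methyl member, C1-N8 at the transition state of the methyl member, 1.80 Å, is shorter than N5-C3, 1.84 Å, and by the measure of progress, N5-C3 and C1-N8 are about equally far along at the transition state of the methyl member. In the other member, C1-N8 at the transition state of the methylcarbamoyl member, 1.84 Å, and N5-C3, 1.83 Å, are about the same, and at the transition state of the methylcarbamoyl member, C1-N8 and N5-C3 are about equally far along.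

Turning to the other breaking bond and the reacting atoms, the two members are about the same in the N5-C3 distance, the charge on C1, the charge on N5 and the charge on C3, all at the transition state. The nitrogen that parts from C1 carries -0.08 e on N8 at the transition state of the methyl member and -0.10 e on N8 at the transition state of the methylcarbamoyl member. As for the place of the saddle point on the path, the transition state is early in both members. At the end of the step, the reaction energy in electronic energy between the separate, relaxed molecules of the two sides at ωB97M-V/def2-TZVP//B3LYP-D3(BJ)/def2-SVP in the gas phase for the methyl member, -34.5 kcal/mol, and that for the methylcarbamoyl member, -35.5 kcal/mol, are about the same. For the method that supplied the geometries, the barrier in electronic energy above the reactant at its lowest located minimum at B3LYP-D3(BJ)/def2-SVP in the gas phase for the methyl member, 7.1 kcal/mol, is lower than that for the methylcarbamoyl member, 8.4 kcal/mol.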